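`Fc1c(F)c(F)c(C2([S@H+:7][SiH2-:9])CC2)c(F)c1F`

Study note, starting from the drawing, with S7 sitting on a cyclopropane carbon that also bears a pentafluorophenyl ring, and Si9 sitting on S7: `Fc1c(F)c(F)c(C2([S@H+:7][SiH2-:9])CC2)c(F)c1F>>Fc1c(F)c(F)c(C2([S:7][SiH3:9])CC2)c(F)c1F`. As drawn, from left to right, this step is a shift of a hydrogen from sulfur to silicon in the Lewis adduct of a silylene with a single thiol molecule, the second half of the insertion into the S-H bond, computed in the gas phase. The cyclopropane is a three-membered ring, and the aryl ring has a fluorine at each of its five free positions, two of them ortho to the cyclopropane carbon.

Left side: one molecule, net charge zero, with two formal charges on adjacent atoms, plus on S7 and minus on Si9. H7 is the one hydrogen on S7. Si9 carries two hydrogens and, going by the formal minus, a lone pair. S7 is drawn as a stereocentre here, with three different substituents and a lone pair.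

Right side: again one molecule, a silyl sulfide, with no formal charge on any atom and no stereocentre drawn at S7. Si9 carries three hydrogens, the former H7 among them, and S7 has no hydrogen.

Bond by bond, Si9-H7 is the new bond on the product side, and S7-H7 is the one that is gone. Counting drawn bonds at the reacting atoms, S7 has three on the left and two on the right, while Si9 has three on the left and four on the right. H7 is the one atom that changes its partner.

A reaction energy here is the product side's energy less the reactant side's, taken between the reactant and the product, each at its lowest located minimum; the level is B3LYP-D3(BJ)/def2-SVP in the gas phase, for geometries and harmonic frequencies too; the class is one in which one molecule becomes another; the free energies refer to 298.15 K and to ideal gases at 1 atm each; by the entropy term is meant minus the temperature times the step's change of entropy: plus where entropy falls, minus where it rises. This step's reaction energy: -44.4 kcal/mol in electronic energy, -43.2 kcal/mol in free energy; the correction is +1.2 kcal/mol. The entropy term alone comes to +0.7 kcal/mol: as many molecules leave as entered, and what changes is mostly vibration; zero-point energy and thermal enthalpy make up the other +0.5 kcal/mol of the correction. For the 17,607 computed steps of whatever class in which one molecule becomes another, the largest with 26 non-hydrogen atoms, the corrections have +0.1 kcal/mol as their median, and four in five of them lie from -1.6 kcal/mol to +3.1 kcal/mol; a step of an unknown class can go by the rule by the count of molecules: its electronic reaction energy alone, with a margin of 3.0 kcal/mol. +1.3 kcal/mol is the median correction of 141 counted steps of this one class; four in five of them lie from +0.5 kcal/mol to +2.2 kcal/mol; this step lies inside that range. The reaction energy in free energy of a further step of this class is estimated as its electronic reaction energy plus 1.3 kcal/mol, the margin being 0.9 kcal/mol (that range's widest reach from the median: at least four in five of the counted corrections are inside that margin); what the margin covers is the correction's spread, not the error of a reaction energy; the class's margin, 0.9 kcal/mol, is more than half of its median correction's 1.3 kcal/mol: the class's rule tells the sign of the correction rather than its size. Here the rule by the count of molecules leaves -44.4 kcal/mol as it stands, and the calculation gives -43.2 kcal/mol: a gap of 1.2 kcal/mol, inside that rule's margin of 3.0 kcal/mol. By the class's median, -44.4 kcal/mol plus 1.3 kcal/mol, the estimate for this step is -43.1 kcal/mol: a gap of 0.1 kcal/mol to the computed -43.2 kcal/mol, inside the class's margin of 0.9 kcal/mol; here the class's rule comes nearer.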